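Two new bonds have to be made in `C[N:1]=[N+:3]=[N-:6].CC[C:7](C(=O)OC)=[CH2:9]>>CC[C@@:7]1(C(=O)OC)[N:6]=[N:3][N:1](C)[CH2:9]1`: N1-C9 and N6-C7. Alongside them, N1-N3 drops to a single bond and C9-C7 drops to a single bond, while N3-N6 is drawn double on both sides of the arrow. Nothing is drawn as breaking outright, and every atom of both partners stays in the product.

Read along its chain, one partner is a line of three nitrogens. N1 carries the methyl group and is doubly bonded to N3; N3 bears a formal positive charge and is doubly bonded to the terminal atom N6, which bears a formal negative charge. The other partner is an alkene: C9 is a methylene end, and C7 carries the ethyl group and the methyl ester group.

The labels fix the orientation of the addition. N1, with its methyl group, goes to the methylene carbon C9, and the terminal N6 goes to the substituted carbon C7. Each end of the nitrogen chain thus meets one end of the alkene, so a five-membered ring closes, running C7, N6, N3, N1, C9. In the drawn product N3-N6 is the double bond of the ring, N1 has three single bonds, to its methyl carbon, N3 and C9, and no atom bears a formal charge. C7 holds four different groups, namely the ethyl group, the ester group, N6 and C9, and the product is drawn as one of its two mirror forms.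

The reaction as drawn is one step, with one saddle point between the complex of the partners and the product. At that saddle point the reacting atoms form a ring of five atoms, and the ester carbonyl group is s-cis to the reacting C9-C7 double bond.

Each number in a solvent rests on single points at the gas-phase geometries, in electronic energy at B3LYP-D3(BJ)/def2-SVP, and is set against the gas phase; the barrier is counted from the complex of the two partners; up to 0.5 kcal/mol counts as about the same. The calculation finds a barrier of 17.8 kcal/mol in the gas phase. For acetonitrile, the conductor-like model lowers the barrier by 1.0 kcal/mol; SMD lowers it by 1.6 kcal/mol. C9 stands in the drawn product as the methylene carbon of the ring. For toluene, the conductor-like model lowers the barrier by 0.5 kcal/mol; SMD lowers it by 1.3 kcal/mol: the first counts as about the same as in the gas phase. In the conductor-like model the barrier comes out about the same in acetonitrile and in toluene: 0.5 kcal/mol apart. The charges are IAO charges. The labelled atoms are N1, N3 and N6 of the nitrogen chain and C7 and C9 of the alkene: at them N1-C9 and N6-C7 form, N1-N3 and C9-C7 each drop to a single bond, and N3-N6 is drawn double on both sides. Signs aside, the labelled atoms bear 0.27 e less charge at the transition state than at the reactant end of the path. Take 100 steps computed alike whose labelled atoms bear over 0.10 e less charge, signs aside, at the transition state: acetonitrile in the conductor-like model lowers the barrier in 31 of them, leaves it about the same in 36 and raises it in 33; this step is among the 31 with the lower barrier; in SMD acetonitrile lowers this step's barrier.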